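Let us begin with what is drawn on the board. The methoxyfuran is `CO[c:8]1o[cH:6][cH:7][cH:3]1`, and the imine is `CC/[CH:2]=[N:9]/C`. The furan ring has five atoms, four carbons and one oxygen. C8 bears the methoxy group and sits next to the ring oxygen, so this carbon has two oxygens on it. C6 sits on the other side of that ring oxygen and carries a hydrogen. C3 and C7 lie between them, each with a hydrogen, and C3 is the neighbour of C8. On the imine, a double bond joins C2 and N9; C2 carries the ethyl group and a hydrogen, and N9 carries the methyl group.

So the ring offers two outer carbons, C6 and C8, and the imine offers two ends, C2 and N9. Two bonds form, and there are two ways to pair these atoms. The meta pairing joins C6 to C2 and C8 to N9, drawn here for the exo case: `CO[c:8]1o[cH:6][cH:7][cH:3]1.CC/[CH:2]=[N:9]/C>>CC[C@H:2]1[C@H:6]2O[C@:8](OC)([CH:3]=[CH:7]2)[N:9]1C`. The ortho pairing joins C8 to C2 and C6 to N9, drawn here for the endo case: `CO[c:8]1o[cH:6][cH:7][cH:3]1.CC/[CH:2]=[N:9]/C>>CC[C@H:2]1[C@:8]2(OC)O[C@@H:6]([CH:7]=[CH:3]2)[N:9]1C`. On either pairing C2-N9, C6-C7 and C8-C3 drop to single bonds, and C7-C3 rises to a double bond. Each pairing comes in two forms with the same bonds, named endo and exo, which gives us four paths: exo meta, endo ortho, endo meta and exo ortho. The endo meta product is `CC[C@@H]1[C@@H]2C=C[C@@](OC)(O2)N1C`, and the exo ortho product is `CC[C@H]1N(C)[C@@H]2C=C[C@@]1(OC)O2`.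

What should the structures lead us to think? The forecaster reasoned that the methoxy group on C8 would push electron density through the ring and make C6 the most nucleophilic site. It reasoned that C8 would tolerate positive charge best, with both oxygens sharing it. C2 should be the electrophilic atom of the imine, with N9 as the donor atom. The forecaster expected that C6 with C2 and C8 with N9 would be the matched pairing, and that both ortho paths would lie clearly above both meta paths. The forecaster judged that each exo path would lie slightly below the endo path with the same bonds.

For the energies, the level is ωB97M-V/def2-TZVP//B3LYP-D3(BJ)/def2-SVP in the gas phase, the energies are given in electronic energy and a barrier is counted from the separated molecules, unless something else is named. The blind forecast that the barriers would rise in the order the exo meta path, the endo meta path, the exo ortho path and the endo ortho path holds as far as the calculation tells them apart: in rising order of the barrier in electronic energy above the separated molecules at ωB97M-V/def2-TZVP//B3LYP-D3(BJ)/def2-SVP in the gas phase: the exo meta path, 21.8 kcal/mol; the endo meta path, 27.2 kcal/mol; the exo ortho path, 30.5 kcal/mol, and the endo ortho path, 31.1 kcal/mol, about the same.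

Let us look at the two meta paths, where the same bonds form. Between these two, the barrier in electronic energy above the separated molecules at ωB97M-V/def2-TZVP//B3LYP-D3(BJ)/def2-SVP in the gas phase of the endo meta path lies 5.4 kcal/mol above that of the exo meta path. At this level, that gap is wider than the slight one the forecaster expected. The exo meta path is favoured over the endo meta path, of the paths computed. Across the fork in pairing, the barrier in electronic energy above the separated molecules at ωB97M-V/def2-TZVP//B3LYP-D3(BJ)/def2-SVP in the gas phase of the exo ortho path lies 8.7 kcal/mol above that of the exo meta path. For the remaining path, the barrier in electronic energy above the separated molecules at ωB97M-V/def2-TZVP//B3LYP-D3(BJ)/def2-SVP in the gas phase of the endo ortho path lies 9.3 kcal/mol above that of the exo meta path.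

We go to the transition states now; on all four paths the reacting atoms form a ring of six atoms. Bond orders are Wiberg bond orders in the IAO basis and charges are IAO charges, at B3LYP-D3(BJ)/def2-SVP. How far have the new bonds come? We start with the meta pair. C6-C2 has covered 54% of the way to its product bond order at the transition state of the exo meta path, and C8-N9 has covered 37% of the way to its product bond order. C6-C2 has covered 61% of the way to its product bond order at the transition state of the endo meta path, and C8-N9 has covered 33% of the way to its product bond order. Here, at the transition state of the endo meta path, C8-N9 is less advanced than C6-C2. The ortho pair comes next, with C8-C2 and C6-N9 as the new bonds. C8-C2 has covered 52% of the way to its product bond order at the transition state of the endo ortho path, and C6-N9 has covered 44% of the way to its product bond order. C8-C2 has covered 48% of the way to its product bond order at the transition state of the exo ortho path, and C6-N9 has covered 50% of the way to its product bond order. At the transition state of the exo ortho path, C6-N9 and C8-C2 are about equally far along. The transition state is central in all four paths.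

Now the charges at the transition state, with C2 to begin with. In rising order of the charge on C2 at the transition state: the endo ortho path, -0.03 e, and the exo ortho path, -0.03 e, about the same; the endo meta path, 0.01 e, and the exo meta path, 0.01 e, about the same. Does the charge on C2 at the transition state go with the barrier here? Among the four paths, in every pair that differs in both, the lower barrier in electronic energy above the separated molecules at ωB97M-V/def2-TZVP//B3LYP-D3(BJ)/def2-SVP in the gas phase goes with the more positive charge on C2 at the transition state; in one further pair the barrier differs though that charge does not. Now to N9 at the same point of each path. The meta pair carries a charge of -0.36 e on N9 at the transition state of the exo meta path and a charge of -0.39 e on N9 at the transition state of the endo meta path. The ortho pair carries a charge of -0.32 e on N9 at the transition state of the endo ortho path and a charge of -0.30 e on N9 at the transition state of the exo ortho path. Does the charge on N9 go with the barrier here? Among the four paths, in four of the five pairs that differ in both, the lower barrier in electronic energy above the separated molecules at ωB97M-V/def2-TZVP//B3LYP-D3(BJ)/def2-SVP in the gas phase goes with the more negative charge on N9 at the transition state, in the other one with the less negative.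

Now the reaction energies. We write up a reaction energy of -10.2 kcal/mol in electronic energy between the separate, relaxed molecules of the two sides at ωB97M-V/def2-TZVP//B3LYP-D3(BJ)/def2-SVP in the gas phase on the exo meta path. Beside it stands a reaction energy of -6.7 kcal/mol in electronic energy between the separate, relaxed molecules of the two sides at ωB97M-V/def2-TZVP//B3LYP-D3(BJ)/def2-SVP in the gas phase on the endo meta path. Next comes a reaction energy of -5.7 kcal/mol in electronic energy between the separate, relaxed molecules of the two sides at ωB97M-V/def2-TZVP//B3LYP-D3(BJ)/def2-SVP in the gas phase on the endo ortho path. Then comes a reaction energy of -5.4 kcal/mol in electronic energy between the separate, relaxed molecules of the two sides at ωB97M-V/def2-TZVP//B3LYP-D3(BJ)/def2-SVP in the gas phase on the exo ortho path. Does the reaction energy go along with the barrier here? Among the four paths, in every pair that differs in both, the lower barrier in electronic energy above the separated molecules at ωB97M-V/def2-TZVP//B3LYP-D3(BJ)/def2-SVP in the gas phase goes with the lower reaction energy between the separate, relaxed molecules of the two sides; in one further pair the barrier differs though the reaction energy does not.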